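`COC(=O)O[C@@H:8](C)[C:5](=O)[CH:3]=[N+:1]=[N-:6]`

Look at the reacting atoms as drawn and tell me what sits on them. C8 carries a hydrogen, a methyl group and the oxygen of a methyl carbonate group, and it is a stereocentre. Bonded to C8 is C5, a ketone carbon with its oxygen. Bonded to C5 is C3, which carries a hydrogen and the diazo group, N1 and N6. With its labels, the step as drawn is `COC(=O)O[C@@H:8](C)[C:5](=O)[CH:3]=[N+:1]=[N-:6]>>COC(=O)O[C@@H:8](C)[CH:3]=[C:5]=O.[N:1]#[N:6]`. The step drawn here, read from left to right, is a Wolff rearrangement.

What do you have on each side? On the left stands one molecule, a diazo ketone, with a formal plus on N1 and a formal minus on N6. On the right stand two molecules, a ketene and dinitrogen, and neither has a formal charge.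

Which bonds change? Take the nitrogen end. C3-N1 breaks, and N1 and N6 leave as dinitrogen; N1-N6, drawn double on the left, is drawn triple on the right. Now take the carbon chain. C8-C5 breaks and the new bond C8-C3 forms, while C5-C3 rises to a double bond. The drawings give you no sequence for these changes.

What is new in the ketene? C3 now bears C8 and its hydrogen, and C5 holds a double bond to C3 and a double bond to its oxygen. And what of the stereocentre? C8 carries the identical stereo mark on both sides, with C3 in the place of C5. Its hydrogen, its methyl group and its carbonate oxygen stay bonded to it.

Gas phase, electronic energies, barriers from the reactant at its lowest located minimum; the geometries come from B3LYP-D3(BJ)/def2-SVP. Between B3LYP-D3(BJ)/def2-SVP and B3LYP-D3(BJ)/def2-TZVP this step's barrier moves by -5.2 kcal/mol: from 44.7 kcal/mol to 39.5 kcal/mol. The 97 steps of its class computed alike show -5.7 kcal/mol in the median for that change, eight of ten between -6.3 kcal/mol and -4.9 kcal/mol: this step lies inside that span. In eight of ten or more of these steps the class's median, added to the barrier at B3LYP-D3(BJ)/def2-SVP, gave the barrier at B3LYP-D3(BJ)/def2-TZVP to within 0.8 kcal/mol: on a next step of the class computed alike allow for that much. Tried on this step: 39.0 kcal/mol expected, 39.5 kcal/mol found at B3LYP-D3(BJ)/def2-TZVP: off by 0.5 kcal/mol, inside the allowance.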